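In the pyrone `CO[c:7]1[cH:8][cH:2][cH:5]c(=O)o1`, C7 carries a methoxy group and the ring oxygen, and C5 stands next to the carbonyl carbon of the lactone. In the alkyne `[CH:3]#[C:6]SC`, C6 carries a methylthio group and C3 carries a hydrogen. The step as drawn is `CO[c:7]1oc(=O)[cH:5][cH:2][cH:8]1.CS[C:6]#[CH:3]>>CO[C@@:7]12OC(=O)[C@@H:5]([CH:2]=[CH:8]1)[CH:3]=[C:6]2SC`. As drawn, from left to right, this step is a Diels-Alder reaction of a 2-pyrone with an alkyne. Two bonds form, C5-C3 and C7-C6. The ring oxygen and the carbonyl carbon stay in place as a bridge between C7 and C5, C2-C8 rises to a double bond, C2-C5 and C7-C8 drop to single bonds, and C3-C6 drops from a triple to a double bond.

The forecaster reasoned that the methoxy group would push electron density through the ring. It then mistook C5 for the electron-poor end of the pyrone and C7 for the electron-rich one, though that push in fact makes C5 the electron-rich end and leaves C7 the electron-poor one. The methylthio group should make C3 electron-rich and C6 electron-poor, so on that mistaken view of the pyrone both pairs of atoms would be matched. The forecaster argued that C5-C3 would join the two most strongly polarized centres. It expected that bond to run ahead of C7-C6. Both bonds should form in one continuous motion through a single transition state, with no pause on the way. The forecaster judged that an alkyne would be a mediocre partner and that the pyrone would have to give up its cyclic delocalization. It reasoned that the supposedly matched pairs would temper this cost. The transition state was expected to lie roughly midway along the path.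

Throughout, energies are given in electronic energy at B3LYP-D3(BJ)/def2-SVP in the gas phase, unless something else is named, and a barrier is counted from the complex of the two partners. Likewise, by bond order is meant the Wiberg bond order in the IAO basis, by charge the IAO charge.

Where does the transition state lie? The transition state lies at 40% of the stretch of the path in which the bonds change. The blind forecast that the transition state would be central does not hold: judged by how far the bond changes have come at the transition state, 34% on average (under 40% early, over 60% late), the transition state is early; the per cent of the stretch says where it lies on the way, which is another measure.

How high is the barrier? The calculation finds a 25.9 kcal/mol barrier in electronic energy above the complex of the two partners at ωB97M-V/def2-TZVP//B3LYP-D3(BJ)/def2-SVP in the gas phase. Beside it stands a 22.9 kcal/mol barrier in electronic energy above the complex of the two partners at B3LYP-D3(BJ)/def2-SVP in the gas phase. The blind forecast of 23.0 kcal/mol for the barrier in electronic energy above the complex of the two partners at B3LYP-D3(BJ)/def2-SVP in the gas phase was 0.1 kcal/mol too high, which counts as a hit.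

The two bonds to look at along the path are C5-C3 and C7-C6: 49% into the stretch of the path in which the bonds change, the electronic energy at B3LYP-D3(BJ)/def2-SVP in the gas phase stands at 21.4 kcal/mol above the complex of the two partners; C5-C3 is 1.97 Å long (bond order 0.55), C7-C6 is 2.28 Å long (0.35). For the same pair, the path then continues: 97% into that stretch the energy stands at -14.5 kcal/mol; C5-C3 is 1.56 Å long (bond order 0.94), C7-C6 is 1.71 Å long (0.85). The point at 97% of that stretch is not the path's end: its energy stands 11.8 kcal/mol above the minimum at the product end of the path. For the whole step the calculation gives a reaction energy of -26.3 kcal/mol in electronic energy between the minima at the two ends of the path at B3LYP-D3(BJ)/def2-SVP in the gas phase.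

Do C5-C3 and C7-C6 change together or one after the other? At the transition state, C5-C3 is further along than C7-C6. Along the path, C5-C3 reaches half of its change at 46% of the stretch of the path in which the bonds change, and C7-C6 reaches half of its change at 59% of that stretch. On the sequence of the two bonds: the blind forecast that C5-C3 would change before C7-C6 along the path has the numbers leaning in its favour: they put C5-C3 ahead, though not by enough on every measure for a firm call. For the shape of the path, the forecast that the path would run in one stage holds: the path has a single stage.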